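`[Pd+:1](<-[OH:3][B-:6](O)([c:5]1ccc(F)cc1)O)(<-[P:2](C)(c1ccccc1)C)[c:4]1sc(c(C(c2ccccc2)=O)c1-c1cccc(c1)C(F)(F)F)N`

Three groups sit next to the metal here: a thiophene ring joined through C4, a phosphorus ligand through P2, and a boron group held through its hydroxyl oxygen O3. Look at the step: `[Pd+:1](<-[OH:3][B-:6](O)([c:5]1ccc(F)cc1)O)(<-[P:2](C)(c1ccccc1)C)[c:4]1sc(c(C(c2ccccc2)=O)c1-c1cccc(c1)C(F)(F)F)N>>[Pd:1](<-[P:2](C)(c1ccccc1)C)([c:4]1c(c(c(N)s1)C(c1ccccc1)=O)-c1cccc(c1)C(F)(F)F)([c:5]1ccc(F)cc1)<-[OH:3][B:6](O)O`

The neural network potential OrbMol v2 produced the energies and structures.

Pd1 carries dimethylphenylphosphine through P2. What does the thiophene ring carry? Its sulfur lies next to C4, and an amino group sits on the carbon at the other side of that sulfur. A trifluoromethylphenyl group sits on the ring carbon beside C4, and a benzoyl group takes the remaining ring carbon. What sits on boron? B6 holds O3, two further hydroxyl groups and a fluorophenyl ring through C5, with the fluorine on the ring carbon opposite C5.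

As drawn, the step is a transmetalation from a bound boronate.

Which group moves? The fluorophenyl ring travels from boron to palladium: the bond Pd1-C5 is completed, and C5-B6 is lost. Where does C5 stand before anything happens? The drawing leaves it out, but C5 bridges B6 and Pd1 from the start. And how do the atoms round the metal arrange themselves on the way? At the transition state the four atoms on Pd1 pair off, C5 across from P2 and O3 across from C4.

Now follow the distances. At the transition state Pd1-C5 measures 2.15 Å; it is 2.31 Å at the start and 2.04 Å at the end. C5-B6 goes from 1.65 Å at the start to 2.00 Å at the transition state. B6-O3 is 1.56 Å at the start, 1.47 Å at the transition state and 1.40 Å at the end. Pd1-O3 is 2.11 Å at the start and 2.14 Å at the transition state. At the start Pd1-P2 is 2.23 Å, at the saddle point 2.29 Å, at the end 2.36 Å. At the saddle point Pd1-C4 reads 1.98 Å; it is 1.98 Å at the start and 1.97 Å at the end. The angle P2-Pd1-C5 goes from 179° at the saddle to 177° at the end.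

The potential stands in for ωB97M-V in def2-TZVPD.

What, then, does the passage cost you?

Numbers mean gas-phase electronic energy, measured from the starting form.

This step has a barrier of 11.1 kcal/mol.

The path was followed from a single starting conformer.

And where do you finish? End minus start is -0.8 kcal/mol, too little to call one the lower.

No further arrangement of the groups round palladium was computed.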